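The substituents at the reacting atoms can be read directly from the step as drawn: `N#Cc1ccc(-c2ccc(-[c:8]3[n:1][s:6][c:2](=O)[o:7]3)s2)cc1>>N#Cc1ccc(-c2ccc([C:8]#[N+:1][S-:6])s2)cc1.O=[C:2]=[O:7]`. C8 is the one carbon of the heterocycle that carries a carbon substituent, a thiophene ring joined through the carbon next to the thiophene sulfur. The thiophene carries a benzene ring at its other carbon next to sulfur, and a cyano group stands para on that benzene ring. C2, the second carbon of the heterocycle, bears an exocyclic carbonyl oxygen and has S6 and O7 as its ring neighbours. N1, S6 and O7 bear no substituent of their own: each is bonded within the ring alone. N1 stands between C8 and S6, and O7 between C8 and C2. The heterocycle has five ring atoms and holds no hydrogen.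

As drawn, from left to right, this step is a loss of carbon dioxide from a 1,3,4-oxathiazol-2-one to a nitrile sulfide.

Two bonds of the ring break, C8-O7 and S6-C2. Between atoms that are apart in the reactant, no bond forms. These two cuts divide the ring into two fragments, and one molecule gives two. One fragment holds C2, O7 and the exocyclic oxygen, and it leaves as `O=[C:2]=[O:7]`. C2-O7 rises to a double bond, and the exocyclic oxygen keeps its double bond to C2, so the two oxygens on C2 are drawn alike. The other fragment holds C8, N1 and S6 and remains attached to the thiophene, giving `N#Cc1ccc(-c2ccc([C:8]#[N+:1][S-:6])s2)cc1`. In this product, C8 and N1 are joined by a triple bond as drawn, while N1 and S6 are joined by a single bond. N1 bears a formal positive charge and S6 a formal negative charge. The thiophene, the benzene ring and the cyano group appear unchanged on both sides. The product carries two carbon-nitrogen triple bonds, the cyano group on the benzene ring and C8-N1 at the thiophene, with the two aromatic rings between them. These statements concern connectivity and formal charge at the two ends of the step.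

Energies are electronic, at B3LYP-D3(BJ)/def2-SVP in the gas phase, counted from the minimum at the reactant end of the path; how far a bond has come means the share made of its change in Wiberg bond order between the path's two ends. The step has a barrier of 34.4 kcal/mol and a reaction energy of +7.8 kcal/mol. The saddle point in numbers: C8-O7 2.03 Å (bond order 0.28) and S6-C2 2.21 Å (bond order 0.51). 62%: so far, on the mean, the two breaking bonds have come at the saddle point; over 44 steps of the class, computed alike, the median is 62%, and the middle eight tenths run from 61% to 63%: this step lies at that median. Up to a reaction energy of +8.6 kcal/mol, their median, these steps make up the less uphill half, with saddle points at a median of 62%; the other half at 62%: within a point of each other: in this class the two halves do not part; this step is of the less uphill half. Its class beside two others computed alike, in the order of their median reaction energies; each gives that median and the median of how far the bonds have come at the saddle points: a 1,3-dipolar cycloaddition of a sulfine (a thiocarbonyl oxide) to an alkyne, 405 steps: -57.5 kcal/mol, 30%; a [2+2] cycloaddition of a ketene with a carbonyl compound to a beta-lactone, 342 steps: -30.7 kcal/mol, 34%; this step's class, 44 steps: +8.6 kcal/mol, 62%. Over the steps of this step's class the bond in C8-O7's place is the further along at the saddle point in 100 of every 100, the one in S6-C2's place in 0; in 0 the two are level or no call can be made; in this step C8-O7 is the further along. A next step of this step's class has one point to allow for around the class's median: eight of ten or more of its steps keep within that. With the geometries unchanged, a better level, ωB97M-V/def2-TZVP, gives this step a barrier of 42.8 kcal/mol and a reaction energy of +18.3 kcal/mol. At ωB97M-V/def2-TZVP the median reaction energy for this step's class would be about +18 kcal/mol in place of +8.6 kcal/mol. At ωB97M-V/def2-TZVP the median reaction energy for the 1,3-dipolar cycloaddition of a sulfine to an alkyne would be about -50 kcal/mol in place of -57.5 kcal/mol.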